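The ring to watch is the five-atom one that the reacting atoms make at the transition state of `c1ccc([N+:9](=[CH2:8])[O-:7])cc1.C1[CH:5]=[CH:4]1>>c1ccc([N:9]2[CH2:8][C@H:5]3C[C@H:4]3[O:7]2)cc1`. Start with what the drawing gives.

One partner, `[CH2:8]=[N+:9]([O-:7])c1ccccc1`, is a nitrone. It has a double bond between the methylene carbon C8 and the nitrogen N9. N9 carries a plus charge and a phenyl ring, and it is also joined to O7, which carries a minus charge. That gives a row of three atoms, C8, N9 and O7, with a carbon at one end and an oxygen at the other.

The other partner, `[CH:4]1=[CH:5]C1`, is cyclopropene, a three-membered carbon ring. Its double bond lies between C5 and C4, and each of these carbons bears one hydrogen. The third ring carbon is a methylene group with no label.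

Now lay the ends of the row against the double bond. C8 meets C5 and O7 meets C4, and the product `c1ccc([N:9]2[CH2:8][C@H:5]3C[C@H:4]3[O:7]2)cc1` shows this pairing. Two bonds form, C8-C5 and O7-C4, in the same step. C8-N9 drops to a single bond, and so does C5-C4. The N9-O7 bond is drawn single on both sides. The plus and minus charges of the nitrone are gone from the drawn product, and the phenyl ring stays on N9 untouched.

The product has a new five-membered ring of N9, C8, C5, C4 and O7. The three-membered ring is still there and shares C5-C4 with it. C5 and C4 are both drawn as stereocentres. The transition state here is the exo one.

What does it cost to reach that ring of reacting atoms?

Energies are electronic, at B3LYP-D3(BJ)/def2-SVP; the barrier is counted from the complex of the two partners; each number in a solvent rests on single points at the gas-phase geometries and is set against the gas phase; 0.5 kcal/mol or less counts as about the same. The calculation gives this step a barrier of 3.4 kcal/mol in the gas phase. In the conductor-like model acetonitrile raises the barrier by 1.0 kcal/mol and toluene raises it by 0.6 kcal/mol. In SMD acetonitrile raises the barrier by 0.8 kcal/mol and toluene raises it by 0.5 kcal/mol: the second counts as about the same as in the gas phase. The conductor-like model and SMD lie within 0.5 kcal/mol of each other in the barrier, for each solvent. Charges are IAO charges. The labelled atoms are C8, N9 and O7 of the nitrone and C5 and C4 of cyclopropene, where C8-C5 and O7-C4 form, C8-N9 and C5-C4 drop to a single bond, and N9-O7 is drawn single on both sides. The labelled atoms bear 0.12 e less charge, whatever its sign, at the transition state than at the reactant end of the path. In every 100 steps computed alike whose labelled atoms bear over 0.10 e less charge, signs aside, at the transition state, acetonitrile in the conductor-like model lowers the barrier in 31, raises it in 34 and leaves it about the same in 35: this step belongs to the 34 with the higher barrier; in SMD acetonitrile raises this step's barrier.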